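In `CN(C)C[C:9](N)=[O:8].[H][H]>>CN(C)C[CH:9](N)[OH:8]`, C9-Ha and O8-Hb have to be made and Hb-Ha has to be broken. A class here gathers steps in which the same bonds change; in this step a carbon-hydrogen bond forms, a hydrogen-oxygen bond forms, a hydrogen-hydrogen bond breaks and a carbon-oxygen double bond becomes a single bond; its fellow members are steps that start from two molecules, from a public data set, recomputed here. For the class it counts which bonds change and which of them share an atom, nothing else in the molecules; no member has more than 9 non-hydrogen atoms.

What are the two molecules? One is a primary amide: its carbonyl carbon C9 carries the double-bonded oxygen O8, an amino group and a methylene group, and that methylene group is bonded to a nitrogen with two methyl groups. The other is molecular hydrogen, nothing but the two atoms Ha and Hb joined to each other.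

Where does each hydrogen atom end up? Ha goes to the carbon C9 and Hb goes to the oxygen O8, one on each end of the carbonyl group. C9-O8 drops to a single bond.

Which atoms take part at the saddle point? There the reacting atoms C9, O8, Hb and Ha form a ring of four atoms.

What is new in the product? C9 now bears a hydrogen atom and a hydroxyl group beside its amino and methylene groups, with four single bonds in all, and O8 bears Hb.

Electronic energies in the gas phase, barriers from the separated molecules; both levels on geometries from B3LYP-D3(BJ)/def2-SVP. At B3LYP-D3(BJ)/def2-SVP this step's barrier is 66.0 kcal/mol, at ωB97M-V/def2-TZVP 68.2 kcal/mol: a move by +2.2 kcal/mol. Of its class 44 steps are computed alike: for them that move has a median of +2.1 kcal/mol, and eight of ten lie between +0.9 kcal/mol and +3.1 kcal/mol: this step lies inside that span. The barrier at B3LYP-D3(BJ)/def2-SVP with the class's median added came within 1.2 kcal/mol of the barrier at ωB97M-V/def2-TZVP in eight of ten or more of these steps: allow for as much on a next step of the class. Two distances for this step: 2.2 kcal/mol between its barriers at B3LYP-D3(BJ)/def2-SVP and at ωB97M-V/def2-TZVP as they stand, 0.1 kcal/mol once the median is added (68.1 kcal/mol): the latter is within the allowance. This step is itself among the 44 steps counted.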